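`C=CC[N+:4](=[CH2:3])[O-:1].CS[C:2]#[C:7]C`

I start with the ring. Five atoms carry the whole event: O1, N4 and C3 from one partner, C7 and C2 from the other. I write both partners out. The first is `C=CC[N+:4](=[CH2:3])[O-:1]`. N4 holds the formal positive charge, O1 the negative one, and C3 is a methylene end doubly bonded to N4. An allyl group hangs on N4 and stays outside the ring. The second partner is `CS[C:2]#[C:7]C`. Here C2 and C7 share a triple bond. C2 bears the methylthio group. C7 bears a methyl group.

Now the product, `C=CC[N:4]1[CH2:3][C:7](C)=[C:2](SC)[O:1]1`. I trace its ring: O1 to N4, N4 to C3, C3 to C7, C7 to C2, C2 to O1. Five members, closed.

I list what the drawings demand. C3-C7 forms. O1-C2 forms. C3-N4 drops to a single bond. The alkyne bond is drawn as a double bond in the product. The formal charges on N4 and O1 are gone in the product. That is the bookkeeping. I commit to it and move on.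

What remains open? Where on the path does the transition state lie? How high is it? How long are the two new bonds at the points I stop at, and what are their bond orders? Does the path show any stop on the way?

I need two conventions before I read anything. On bonding: by bond order is meant the Wiberg bond order in the IAO basis. On energies: what follows is electronic energy at B3LYP-D3(BJ)/def2-SVP in the gas phase wherever nothing else is named, with each barrier counted from the complex of the two partners.

I begin at the reactant end. I look at the two gaps that must close, the one between C3 and C7 and the one between O1 and C2. In the calculation, 3% into the stretch of the path in which the bonds change, the electronic energy at B3LYP-D3(BJ)/def2-SVP in the gas phase stands at 8.7 kcal/mol above the complex of the two partners; C3-C7 is 2.63 Å long (bond order 0.06), O1-C2 is 2.59 Å long (0.06).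

Next I want the top. Where is it? On that, the transition state comes at 37% of the stretch of the path in which the bonds change. And its character: judged by how far the bond changes have come, the transition state is early.

Now I step past the top. Again I watch the same two contacts, carbon to carbon and oxygen to carbon, and I read each length beside its bond order. Here, 49% into the stretch of the path in which the bonds change, the electronic energy at B3LYP-D3(BJ)/def2-SVP in the gas phase stands at 13.7 kcal/mol above the complex of the two partners; C3-C7 is 1.93 Å long (bond order 0.58), O1-C2 is 2.17 Å long (0.39).

I want a marker for each new bond by itself. For the carbon-carbon contact, C3-C7 is half changed at 45% of the stretch of the path in which the bonds change. For the oxygen-carbon contact, O1-C2 is half changed at 60% of that stretch.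

Is there a resting place anywhere between the two ends? The computed profile settles this: the path runs in one stage.

Last question: the height. The path's own top corresponds to a 16.3 kcal/mol barrier in electronic energy above the complex of the two partners at B3LYP-D3(BJ)/def2-SVP in the gas phase. On the same geometry, the second method returns a 19.5 kcal/mol barrier in electronic energy above the complex of the two partners at ωB97M-V/def2-TZVP//B3LYP-D3(BJ)/def2-SVP in the gas phase.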